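Two bonds have to change in `C[SiH:8](C)[CH2:3]/[CH:2]=[CH:7]/C(F)(F)F>>C[SiH:8](C)[C@H:7](C(F)(F)F)[CH:2]=[CH2:3]`: Si8-C7 forms and Si8-C3 breaks. The molecule on the left is an allylsilane, and its reacting atoms are silicon and the three carbons of the allyl chain, C3, C2 and C7. Si8 carries two methyl groups and one hydrogen, and its fourth bond goes to the methylene carbon C3. C3 is joined to C2, which carries one hydrogen and stands in a double bond to C7. C7 carries one hydrogen and a trifluoromethyl group, and the double bond is drawn with C3 and that trifluoromethyl group on opposite sides. Reactant and product are isomers, with the same atoms in both. In the same step, C3-C2 rises to a double bond and C2-C7 drops to a single bond. The product has a vinyl group whose methylene end is C3, and C7 is now a stereocentre bearing silicon, the trifluoromethyl group, one hydrogen and C2. 41 reactions that we have computed ourselves make up a card (the numbers of one class's reactions, counted together) of this reaction's class: each is, as drawn, a 1,3-silyl shift of an allylsilane; they all start from an (E)-crotylsilane with two hydrogens and one further group on silicon, an allylsilane with an (E) group at position 3 and three hydrogens, or two methyl groups and one hydrogen on silicon, or an allylsilane with a (Z) group at position 3 and three hydrogens on silicon. The setting: electronic energy, ωB97M-V/def2-TZVP//B3LYP-D3(BJ)/def2-SVP, the gas phase; a barrier is measured from the minimum at the reactant end of the path. 48.6 kcal/mol is the card's median barrier, and 42.7 kcal/mol to 51.5 kcal/mol holds eight of ten of its barriers. With each member left out in turn, the median of the others misses its barrier by 2.6 kcal/mol on the mean and comes within two kcal/mol for 54% of them. Made without this reaction, the estimate is 48.6 kcal/mol. The calculation on this reaction itself puts the barrier at 47.4 kcal/mol. Of the card's barriers eight in ten fill a range, and this one lies inside it. The estimate stands 1.2 kcal/mol too high, which is smaller than the 2.6 kcal/mol that the card errs by on the mean. At the saddle point, eight of ten of the card's reactions show Si8-C7 at 2.31 Å to 2.41 Å; estimate 2.34 Å, calculation 2.41 Å; eight of ten of the card's reactions show Si8-C3 at 2.32 Å to 2.46 Å; estimate 2.35 Å, calculation 2.40 Å.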